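The forecaster had only the drawn structures, the list of bonds that change, and the method to be used. No geometry of the saddle point, no energy and no charge was at hand.

What do the structures say? The reaction is `C[NH:8][CH:9]=O.C[CH2:1][O:6]N>>C[NH:8][CH2:1]C.N[O:6][CH:9]=O`. The molecule `C[CH2:1][O:6]N` has an ethyl group on an oxygen atom that also carries an amino group. The molecule `C[NH:8][CH:9]=O` has a nitrogen atom bearing a methyl group, a hydrogen atom and a formyl group. To name them for what comes next, partner A is `C[CH2:1][O:6]N`, which bears C1 and O6, and partner B is `C[NH:8][CH:9]=O`, which bears N8 and C9. The bond C1-N8 forms and the bond O6-C9 forms. The bond C1-O6 breaks and the bond N8-C9 breaks. The ethyl group goes to nitrogen, and the formyl group goes to oxygen. The products are `C[CH2:1][NH:8]C` and `N[O:6][CH:9]=O`. The reacting atoms C1, O6, C9 and N8 close a ring of four atoms at the transition state.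

How high did the barrier look from there? The forecaster reasoned that a ring this small would put the incoming nitrogen and the departing oxygen roughly at right angles around the saturated carbon, when they should stand opposite each other. It thought that the amide nitrogen would be a weak nucleophile, since its lone pair was thought to be shared with the carbonyl group. The oxygen, in the forecaster's view, would have to reach the formyl carbon through the same cramped ring. The forecaster concluded that the climb should exceed that of ordinary bimolecular substitutions.

Where on the path would the saddle point lie? The forecaster assumed that the products would lie above the reactants in energy, and it reasoned that this should push the transition state toward the product side. It therefore expected a late transition state. The new bond from the ethyl carbon to nitrogen should then be fairly advanced, and the forecaster pictured the amide bond as already stretched beyond its normal length.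

Now to the optimised saddle point, beginning with the new bond to nitrogen. It has a C1-N8 distance of 2.22 Å at the transition state, against a C1-N8 distance of 1.46 Å at the product end of the path. The blind forecast of 2.00 Å for C1-N8 at the transition state is 0.22 Å shorter than the calculated value.

The amide bond is next. The calculation finds an N8-C9 distance of 1.36 Å at the reactant end of the path and an N8-C9 distance of 1.45 Å at the transition state. For this length, the forecast of 1.80 Å for N8-C9 is 0.35 Å longer than the calculated value.

What of the two bonds to oxygen? In the same structure, C1-O6 at the transition state, 2.23 Å, is longer than O6-C9, 1.83 Å.

How far has each bond come? A convention is needed here: charges are IAO charges and bond orders are Wiberg bond orders in the IAO basis, at B3LYP-D3(BJ)/def2-SVP. By that count, C1-O6 has made 65% of its change in bond order at the transition state, while N8-C9 has made 25% of its change in bond order. For the two new bonds, C1-N8 has made 35% of its change in bond order and O6-C9 has made 37% of its change in bond order. Over the ring as a whole, on average the four forming and breaking bonds stand at 41% of their change in bond order. As to the place of the saddle point on the path, the blind forecast that the transition state would be late does not hold: this is a central transition state.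

What does reaching this shape cost each molecule? The energies need their convention too: barriers are counted from the complex of the two partners; unless something else is named they are given in electronic energy, in the gas phase, at ωB97M-V/def2-TZVP//B3LYP-D3(BJ)/def2-SVP. Splitting the climb from the separated molecules into its parts, the 69.7 kcal/mol of electronic energy to distort partner A, the 15.5 kcal/mol of electronic energy to distort partner B and the electronic interaction energy of -18.4 kcal/mol between them add up to the barrier of 66.8 kcal/mol in electronic energy above the separated molecules at B3LYP-D3(BJ)/def2-SVP in the gas phase.

The remaining question is the height counted from the complex. The computed path has a barrier of 83.1 kcal/mol in electronic energy above the complex of the two partners at ωB97M-V/def2-TZVP//B3LYP-D3(BJ)/def2-SVP in the gas phase. Set beside that number, the blind forecast of 55.0 kcal/mol for the barrier in electronic energy above the complex of the two partners at ωB97M-V/def2-TZVP//B3LYP-D3(BJ)/def2-SVP in the gas phase lies 28.1 kcal/mol under the calculated value.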